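In `C[C:2]1(C)[N:7]=[N:5][C:1](CC(F)(F)F)(CC(F)(F)F)[S:3]1>>C[C:2](C)=[S+:3][C-:1](CC(F)(F)F)CC(F)(F)F.[N:7]#[N:5]`, the bonds to be broken are C2-N7 and N5-C1, and no pair of atoms that is unbonded on the left is joined on the right. As drawn, from left to right, this step is a loss of dinitrogen from a 2,5-dihydro-1,3,4-thiadiazole to a reactive thiocarbonyl ylide, which goes on to a thiirane in the Barton-Kellogg olefination. The left side is one molecule, `C[C:2]1(C)[N:7]=[N:5][C:1](CC(F)(F)F)(CC(F)(F)F)[S:3]1`, a five-membered ring with one sulfur atom and two nitrogen atoms. The right side holds two molecules: the open-chain ylide `C[C:2](C)=[S+:3][C-:1](CC(F)(F)F)CC(F)(F)F` and dinitrogen `[N:7]#[N:5]`. In the ring, C2-N7 joins a saturated carbon to one end of a nitrogen-nitrogen double bond, and N5-C1 joins the other end of that double bond to a second saturated carbon. With C2-N7 and N5-C1 broken, N7 and N5 form a molecule of their own, and N7-N5, a double bond in the ring, is a triple bond in dinitrogen. What remains of the ring is a chain of three atoms, C2, S3 and C1. C2-S3, a single bond in the ring, is a double bond in the ylide. S3 bears a formal positive charge and C1 a formal negative charge, while the ylide as a whole is neutral. The reactant and dinitrogen carry no formal charges. C2 bears two methyl groups. C1 bears two trifluoroethyl groups, each a methylene carbon carrying a trifluoromethyl group. The two reaction energies told here are taken between the separate, relaxed molecules of the two sides, as the product side's energy less the reactant side's; throughout this class one molecule becomes two; geometries, harmonic frequencies and energies are all computed at B3LYP-D3(BJ)/def2-SVP in the gas phase; each species counts as an ideal gas at 1 atm, 298.15 K. This step's reaction energy: 11.5 kcal/mol in electronic energy, -4.9 kcal/mol in free energy; the correction is -16.4 kcal/mol. One molecule ends as two, so vibration has turned into free motion: the entropy term alone comes to -13.9 kcal/mol; the rest of the correction, -2.5 kcal/mol, is zero-point energy and thermal enthalpy. Leaving the class aside and counting all 8,144 computed steps in which one molecule becomes two, none larger than 24 non-hydrogen atoms, the correction has a median of -15.1 kcal/mol, and four in five lie between -17.1 kcal/mol and -13.3 kcal/mol; for a similar step of a class not counted here: take 15.1 kcal/mol off its electronic reaction energy; margin 2.0 kcal/mol. That margin comes from the steps counted, most of which lose a small molecule, and does not hold for every class: many steps that split a molecule take off about 18 kcal/mol. In this class by itself 31 steps are counted: a median correction of -15.2 kcal/mol, with four in five from -16.4 kcal/mol to -14.6 kcal/mol; this step lies at the lower end of that range. To estimate the reaction energy in free energy of a further step of this class, take 15.2 kcal/mol off its electronic reaction energy and allow 1.2 kcal/mol, as far as that range reaches from the median; both margins are on the correction between the two kinds of energy, neither on the level's own error. This step by the coarser rule: -3.6 kcal/mol, against -4.9 kcal/mol from the calculation, a gap of 1.3 kcal/mol, inside that rule's margin of 2.0 kcal/mol. The class's rule yields 11.5 kcal/mol less 15.2 kcal/mol, that is -3.7 kcal/mol, and leaves 1.2 kcal/mol to the computed -4.9 kcal/mol: inside the class's margin of 1.2 kcal/mol; on this step the class's rule is the closer of the two. B3LYP-D3(BJ)/def2-SVP puts this step's electronic reaction energy too high: on the same geometries ωB97M-V/def2-TZVP gives +7.1 kcal/mol.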